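Take one drawing and nothing else: `c1c2ccccc2c(cc1)C[C@H:2]([CH2:4]N1CCC(c2ccccc2)CC1)[O:9][C:5](C)=[O:7]>>C[C:5](=[O:9])[OH:7].c12ccccc1c(ccc2)C/[CH:2]=[CH:4]/N1CCC(c2ccccc2)CC1`. At first sight the forecaster pictured one cyclic motion with no base or catalyst involved, and it reasoned that the barrier should reflect this. As drawn, the step is a loss of acetic acid from an acetate. What can be read off with certainty? Three bonds are drawn to change: O7-H4 forms, and O9-C2 and C4-H4 break. C2 carries O9 and a naphthylmethyl group, and C4 carries the piperidine nitrogen.

What has to be settled before any estimate can be made? The forecaster asked how the breaking bonds would share the work. The forecaster expected O9-C2 to be strongly stretched at the saddle point. The forecaster pictured positive charge on C2 and negative charge spread over the acetate unit. The naphthylmethyl group should add only slight support, since its ring is not directly attached to C2. The forecaster judged that this would put the barrier a little below that of a simple primary acetate.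

And the nitrogen? The forecaster thought that it would pull two ways. Its inductive pull should slightly disfavour positive charge on C2. Its lone pair should weaken C4-H4 and begin to conjugate with the developing double bond. The forecaster expected a small net lowering of the barrier from these two effects. The hydrogen should be about central in its transfer, with C4-H4 a little less stretched than it would be without the nitrogen. Because the energy is purely electronic, the forecaster reasoned that the value should lie above an activation energy derived from thermal data.

Before any energy, what exactly is being counted? The measure is gas-phase electronic energy, from the minimum at the start of the path. The neural network potential OrbMol v2 supplied energies and geometries. The potential imitates ωB97M-V with def2-TZVPD. A small network taught on similar steps at the potential's target DFT level corrected each electronic energy. How high, then, is the climb? The computation gives a 52.5 kcal/mol barrier. The blind forecast of 45.0 kcal/mol for the barrier lies 7.5 kcal/mol under the calculated value. What of the balance between the two sides? The step comes with a reaction energy of 1.1 kcal/mol, from one end of the path to the other, the products staying together as one complex. The barrier comes from a single initial conformer.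

Now the bonds. GFN2-xTB provided the bond orders, of Wiberg's kind. How far has each one changed at the transition state? The three drawn to form or break appear as O7-H4 with a bond order of 0.28 in the transition state, O9-C2 with a bond order of 0.28 and C4-H4 with a bond order of 0.51. Across the acetate unit the same structure has C5-O7 with a bond order of 1.42 and C5-O9 with a bond order of 1.48. The saddle point also shows C2-C4 with a bond order of 1.33.

And the distances? What separates O7 from H4? The saddle point shows O7-H4 measuring 1.40 Å at the saddle point, and the product has O7-H4 measuring 0.98 Å at the path's product end. What of the carbon-oxygen bond that is lost? The reactant has O9-C2 of length 1.44 Å at the reactant end of the path, and the saddle point shows O9-C2 of length 2.07 Å in the transition structure. The forecast of 2.15 Å for O9-C2 is 0.08 Å longer than the calculated value. One distance remains to be checked, the one at C4. The reactant has a C4-H4 length of 1.09 Å at the reactant end of the path, and the transition state has C4-H4 at 1.26 Å at the saddle point. The forecast of 1.30 Å for C4-H4 is 0.04 Å longer than the calculated value. The electronic energies include no zero-point energy, while a hydrogen moves in this step.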